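`CC/[CH:9]=[N+:3](/C)[O-:7].FC(F)(F)C[C:1]#[CH:5]>>CC[C@H:9]1[N:3](C)[O:7][C:1](CC(F)(F)F)=[CH:5]1`

`C=C/[CH:9]=[N+:3](/C)[O-:7].FC(F)(F)C[C:1]#[CH:5]>>C=C[C@H:9]1[N:3](C)[O:7][C:1](CC(F)(F)F)=[CH:5]1`

Read from left to right, both reactions drawn here are of one class: each is a 1,3-dipolar cycloaddition of a nitrone to an alkyne.

Same in both: the alkyne partner. It is a terminal alkyne, with C5 as the end carbon still holding its hydrogen, and C1 as the inner carbon, carrying a methylene group that bears a trifluoromethyl group. Also the same is the nitrone core: C9 doubly bonded to N3, and N3 carrying a methyl group and O7, with a formal plus charge on N3 and a formal minus charge on O7. Two bonds form, C9-C5 and O7-C1, and no bond breaks as drawn. C9-N3 drops to a single bond, and C1-C5 goes from a triple bond to a double bond. The formal charges on N3 and O7 are gone in the products. The one group that differs sits on C9, directly on an atom that gains a bond: the ethyl member has an ethyl group there, the vinyl member a vinyl group. Each product is a ring of five atoms, C9, N3, O7, C1 and C5, with the methyl group on N3, the trifluoromethyl-bearing methylene on C1 and the ethyl or vinyl group on C9, now a stereocentre. The vinyl group's own double bond is drawn intact in its product.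

The two barriers have the same kind of zero: the separated molecules; the energies at both levels rest on the geometries optimised at B3LYP-D3(BJ)/def2-SVP; every barrier below is an electronic energy in the gas phase; two barriers that lie 1.0 kcal/mol or less apart count as too close to call.

The ethyl member comes to a barrier of 7.0 kcal/mol at B3LYP-D3(BJ)/def2-SVP, the vinyl member to one of 9.1 kcal/mol; between the two lies a gap of 2.1 kcal/mol, the ethyl member being the lower.

At B3LYP-D3(BJ)/def2-TZVP, the ethyl member has a barrier of 11.4 kcal/mol and the vinyl member one of 13.7 kcal/mol: the two lie 2.3 kcal/mol apart, and the ethyl member has the lower barrier.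

Going from B3LYP-D3(BJ)/def2-SVP to B3LYP-D3(BJ)/def2-TZVP, the barrier of the ethyl member moves by +4.4 kcal/mol, that of the vinyl member by +4.6 kcal/mol: the gap (the vinyl member's barrier less the ethyl member's) goes from +2.1 kcal/mol to +2.3 kcal/mol and so moves by 0.2 kcal/mol.

Across 438 counted pairs of 420 reactions in this class, the same change of level moves a barrier by 4.9 kcal/mol in the median and a pair's gap by 0.4 kcal/mol, sizes without sign; eight of ten gaps move by 0.8 kcal/mol or less; 285 of the pairs have a gap that is called at B3LYP-D3(BJ)/def2-SVP: at B3LYP-D3(BJ)/def2-TZVP the order is kept in 253 of these, turned round in none and too close to call in 32; this pair is among those counted.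

For a further pair of this class, the gap at B3LYP-D3(BJ)/def2-TZVP is estimated as the gap at B3LYP-D3(BJ)/def2-SVP, plus or minus 0.8 kcal/mol in eight cases of ten; a single barrier is another matter: its median move, 4.9 kcal/mol, is at least twice the gap's, 0.4 kcal/mol; how true either level is lies outside these numbers.

The gap of this pair moves by 0.2 kcal/mol, which lies within the 0.8 kcal/mol that covers eight cases of ten; and the order stands: the lower barrier is the ethyl member's at B3LYP-D3(BJ)/def2-SVP and at B3LYP-D3(BJ)/def2-TZVP.

How often such an estimate holds was counted on some computed cases of the class; for further cases it may hold less often.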